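Student: How high is the barrier for splitting ammonia out of `CC(N)NC(C)N`, and how close could a guess from the drawing alone come?

Let us begin with what the forecaster could see, and what was hidden. It had the two drawn sides of the reaction, `C[CH:4](N)[NH:8][CH:2](C)[NH2:9]>>C/[C:4](N)=[NH+:8]\[CH-:2]C.[NH3:9]`, the list of bonds that change, and the method to be used. It had no energy, no length and no bond order from the calculation.

The drawing itself says a good deal. H4 sits on C4, and the amino nitrogen N9 sits on C2, with N8 as the bridge between the two carbons. C4-H4 breaks, C2-N9 breaks, and N9-H4 forms, which releases `[NH3:9]`. The atoms H4, C4, N8, C2 and N9 close a ring of five at the transition state. The other product, `C[CH-:2]/[NH+:8]=[C:4](\C)N`, is drawn with a positive formal charge on N8 and a negative one on C2.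

From this the forecaster reasoned that separated charges would make the product costly. It therefore expected a transition state lying late on the path. The forecaster argued that a ring of five should be an awkward frame for passing a hydrogen across. It also thought that the cleavage of C2-N9 would receive scant electronic help, since the remaining amino group on C4 was expected to feed the new double bond to N8. On both counts the forecaster expected the barrier to be large. For the geometry, it guessed that C2-N9 would be strongly stretched and that C4-H4 would stand clearly beyond its resting length.

Now to the calculation, geometry first. It starts from C2-N9 measuring 1.47 Å at the reactant end of the path and C4-H4 measuring 1.11 Å. At the saddle point it gives lengths of 1.19 Å for N9-H4 and 2.05 Å for C2-N9 and 1.63 Å for C4-H4 at the transition state. The motion across the top has a single imaginary frequency of 955i cm-1, and within it C4-H4 makes up 57% of the stretching of the three forming and breaking bonds in the imaginary mode, while C2-N9 makes up 3% of the stretching of the three forming and breaking bonds in the imaginary mode.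

How far have the bonds gone? A word on definitions: charges are IAO charges and bond orders are Wiberg bond orders in the IAO basis, at B3LYP-D3(BJ)/def2-SVP. By this measure on average the three forming and breaking bonds stand at 64% of their change in bond order at the transition state. For the two bonds to the hydrogen, C4-H4 and N9-H4 are about equally far along at the transition state. The calculation also finds that the path runs in one stage.

For the energies a convention is needed: what follows is electronic energy at ωB97M-V/def2-TZVP on geometries from B3LYP-D3(BJ)/def2-SVP in the gas phase wherever nothing else is named, with each barrier counted from the minimum at the reactant end of the path. The calculation gives a reaction energy of 45.7 kcal/mol in electronic energy between the minima at the two ends of the path at ωB97M-V/def2-TZVP//B3LYP-D3(BJ)/def2-SVP in the gas phase. As for the climb, the same saddle point gives a barrier in electronic energy above the minimum at the reactant end of the path in the gas phase of 66.0 kcal/mol at B3LYP-D3(BJ)/def2-SVP, 72.5 kcal/mol at M06-2X/def2-TZVP and 72.3 kcal/mol at ωB97M-V/def2-TZVP.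

That leaves the guesses, one by one. On the place of the transition state, the blind forecast that the transition state would be late holds: the transition state is late. On the bond to the leaving nitrogen, the blind forecast of 1.98 Å for C2-N9 at the transition state came out 0.07 Å too short, which counts as a hit. On the bond that gives up the hydrogen, the forecast of 1.38 Å for C4-H4 came out 0.25 Å too short. On the energy, the blind forecast of 53.0 kcal/mol for the barrier in electronic energy above the minimum at the reactant end of the path at ωB97M-V/def2-TZVP//B3LYP-D3(BJ)/def2-SVP in the gas phase came out 19.3 kcal/mol too low.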